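The question is which bonds change in the step `c1cc([NH2:7])[nH:8]c1>>c1c[c-]([NH3+:7])[n:8]c1`, how its barrier is corrected, and what margin a further step of its class needs. The steps of one class all share one pattern of changing bonds between the same elements; in this step a hydrogen-nitrogen bond forms and a hydrogen-nitrogen bond breaks; the members are steps that start from one molecule, taken from two public data sets and computed anew. For the class it counts which bonds change and which of them share an atom, nothing else in the molecule; no member has more than 10 non-hydrogen atoms.

The reactant is a pyrrole, a five-membered ring of four carbons and the nitrogen N8. N8 bears H8 beside its two ring bonds. On the ring carbon next to N8 sits the amino group, whose nitrogen is N7 and which carries two hydrogens. N7 and N8 are both bonded to that one carbon, and the path between the two nitrogens runs over two bonds through it. The other ring neighbour of N8 is a carbon with one hydrogen, and the two remaining ring carbons each bear one hydrogen as well. No atom of the reactant carries a formal charge. The reacting atoms are N7, H8 and N8: N8-H8 breaks and N7-H8 forms in the same step, and the two bonds share H8. Reactant and product are isomers, each a single molecule. In the product N7 bears three hydrogens and a formal positive charge, the ring carbon attached to it bears a formal negative charge, and N8 has its two ring bonds alone. These two formal charges stand on adjacent atoms, and the molecule is neutral overall.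

One level throughout, B3LYP-D3(BJ)/def2-SVP, geometries and harmonic frequencies included; 298.15 K, an ideal gas at 1 atm; in this class one molecule passes through the saddle point; each barrier is taken from the minimum at the reactant end of the path. To reach a free energy of activation the electronic barrier is corrected for zero-point energy, for thermal enthalpy and, through minus the temperature times its change, for entropy. In free energy the barrier of this step reads 49.5 kcal/mol, in electronic energy 51.2 kcal/mol: they differ by the correction, -1.7 kcal/mol. 60 steps counted for the class: a median correction of -3.3 kcal/mol, four in five between -4.0 kcal/mol and -2.1 kcal/mol; this step's correction lies over that range. For a further step of the class: its electronic barrier less 3.3 kcal/mol, margin 1.2 kcal/mol: enough in at least four of five counted steps. Applied here the rule yields 47.9 kcal/mol, the calculation 49.5 kcal/mol; that leaves 1.6 kcal/mol, which is outside the margin.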